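`CC(C)(C)[C:2]#[N+:9][CH-:5]/[C:6](C)=[N:8]/C`

Which bonds between C2, N8, N9, C5 and C6 have to be made or broken in `CC(C)(C)[C:2]#[N+:9][CH-:5]/[C:6](C)=[N:8]/C>>CC(C)(C)[c:2]1[n:8](C)[c:6](C)[cH:5][n:9]1`?

The step drawn here, read from left to right, is a ring closure of a C-imidoyl nitrile ylide to an imidazole.

C2-N8 is the one new bond on the product side. No connection between two atoms is gone: the other changes on this step are changes of bond type between atoms already joined.

What is the molecule on the left? It is an open chain with two formal charges. C2 is joined to N9 by a triple bond, and N9 carries the formal plus charge. C5 carries the formal minus charge. C6-N8 is a double bond, and C5-C6 is a single bond.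

What is the molecule on the right? It is a neutral imidazole, whose five-membered ring holds two nitrogen atoms, and no atom in it has a formal charge.

What becomes of the bonds within the new ring? Written with alternating single and double bonds, the ring has C2-N9 as a double bond in place of the triple bond. C6-N8 drops to a single bond, and C5-C6 rises to a double bond.

What sits at the reacting atoms? A tert-butyl group stands on C2 and a methyl group on N8, the two ends of the new bond. C6 carries a methyl group, and C5 carries one hydrogen.

The class is one in which one molecule becomes another; both reaction energies are differences between the reactant and the product, each at its lowest located minimum, product side less reactant side; everything here is at B3LYP-D3(BJ)/def2-SVP in the gas phase, the geometries and harmonic frequencies too; free energies are for ideal gases at 298.15 K, each species at 1 atm. This step's reaction energy: -57.6 kcal/mol in electronic energy, -52.6 kcal/mol in free energy; the correction is +5.0 kcal/mol. Of this correction +2.2 kcal/mol is zero-point energy and thermal enthalpy and +2.8 kcal/mol the entropy term. Class aside, over 14,077 computed steps in which one molecule becomes another, none larger than 26 non-hydrogen atoms, around a median of 0.0 kcal/mol, four in five of the corrections lie from -1.7 kcal/mol to +2.8 kcal/mol; so a step of no known class is estimated by its electronic reaction energy unchanged, with 2.8 kcal/mol as the margin. Narrowed to this class (43 counted steps) the median correction is +4.9 kcal/mol and four in five fall between +4.0 kcal/mol and +5.7 kcal/mol; this step's own correction lies inside that range. With the class known, add 4.9 kcal/mol to a further step's electronic reaction energy to get the one in free energy, with a margin of 0.9 kcal/mol, that range's farthest reach from its median; such a margin covers the correction alone and says nothing of how accurate either reaction energy is. On this step the coarser rule adds nothing: -57.6 kcal/mol against -52.6 kcal/mol computed, 5.0 kcal/mol apart, outside the coarser rule's margin of 2.8 kcal/mol. With the class known, -57.6 kcal/mol plus 4.9 kcal/mol comes to -52.7 kcal/mol, which leaves 0.1 kcal/mol to the computed -52.6 kcal/mol, inside the class's margin of 0.9 kcal/mol; on this step the class's rule is the closer of the two.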